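At the reacting atoms of `COc1ccc(/[N:2]=[C:5](\C)[O:3][C:6](C)=O)cc1>>COc1ccc([N:2]([C:5](C)=[O:3])[C:6](C)=O)cc1`, N2 bears a para-methoxyphenyl group, C5 a methyl group, and C6 a methyl group with its carbonyl oxygen. As drawn, from left to right, this step is a Mumm rearrangement. The molecule on the left is an isoimide: N2 and C5 share a double bond, and O3 links C5 to C6, the carbonyl carbon of an acetyl group. Along that chain, two atoms, C5 and O3, stand between N2 and C6. The molecule on the right is an isomer of it, an imide, in which N2 bears two acetyl groups, one built on C5 and one on C6. Each side holds one neutral molecule, and the drawing places a formal charge on neither. The new bond on the product side is N2-C6, and the bond that is gone is O3-C6. C5-O3 rises to a double bond, while C5-N2 drops to a single bond. On the left, O3 is a bridging oxygen with single bonds to C5 and C6; on the right, it is a terminal oxygen, the carbonyl oxygen of the acetyl group on C5. N2 has two neighbours on the left, one of them joined by the double bond, and three on the right, all joined by single bonds. In this class one molecule becomes another; geometries, harmonic frequencies and energies are all computed at B3LYP-D3(BJ)/def2-SVP in the gas phase; both reaction energies are taken between the reactant and the product, each at its lowest located minimum, the reactant side's energy being taken off the product side's; each species counts as an ideal gas at 1 atm, 298.15 K. The correction of this step is +1.5 kcal/mol: its reaction energy is -15.4 kcal/mol in electronic energy and -13.9 kcal/mol in free energy. The number of molecules stays the same, so translation and nearly all rotation carry over: the entropy term alone comes to +1.1 kcal/mol; zero-point energy and thermal enthalpy make up the other +0.4 kcal/mol of the correction. Whatever the class, over 14,077 computed steps in which one molecule becomes another, the largest with 26 non-hydrogen atoms, 0.0 kcal/mol is the median correction, and from -1.7 kcal/mol to +2.8 kcal/mol lie four in five; for a step whose class is not counted, that gives: the electronic reaction energy as it stands, margin 2.8 kcal/mol. In this one class 147 steps are counted: median correction +1.7 kcal/mol, four fifths of them between +1.0 kcal/mol and +2.3 kcal/mol; the step told here stands inside that range. The finer rule puts the reaction energy in free energy of a further step of the class at its electronic reaction energy plus 1.7 kcal/mol, margin 0.7 kcal/mol, as far as that range reaches from the median; it is the correction's spread that the margin measures: how accurate the reaction energy is at this level is another matter. Worked on this step, the rule by the count of molecules keeps -15.4 kcal/mol; computed: -13.9 kcal/mol; 1.5 kcal/mol apart, inside the count's margin of 2.8 kcal/mol. By the class's median, -15.4 kcal/mol plus 1.7 kcal/mol, the estimate for this step is -13.7 kcal/mol: a gap of 0.2 kcal/mol to the computed -13.9 kcal/mol, inside the class's margin of 0.7 kcal/mol; the nearer estimate is the class's.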